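`C=CC[N+:1](=[CH2:7])[O-:3].C[Si](C)(C)[C:2]#[CH:5]`

What does swapping the group on C2 from dimethoxyboryl to trimethylsilyl do to this reaction?

Start with what stays the same. Both reactions use the same molecule, `C=CC[N+:1](=[CH2:7])[O-:3]`, in which C7 is double-bonded to N1 and the oxygen O3 sits on N1. Its partner in both is a terminal alkyne, with hydrogen on C5 and the varied group on C2. The trimethylsilyl reaction is drawn as `C=CC[N+:1](=[CH2:7])[O-:3].C[Si](C)(C)[C:2]#[CH:5]>>C=CC[N:1]1[CH2:7][CH:5]=[C:2]([Si](C)(C)C)[O:3]1`, and the dimethoxyboryl reaction as `C=CC[N+:1](=[CH2:7])[O-:3].COB(OC)[C:2]#[CH:5]>>C=CC[N:1]1[CH2:7][CH:5]=[C:2](B(OC)OC)[O:3]1`.

In both, two bonds form, C7-C5 and O3-C2. The atoms N1, C7, C5, C2 and O3 end up in a ring of five atoms, C7-N1 drops to a single bond, and C2-C5 drops from a triple to a double bond. The one difference is the group on C2, and C2 is itself an atom that gains a new bond. The change therefore sits directly on a reacting atom.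

That leaves three questions. What happens to the barrier? What happens to O3-C2, the new bond at the carbon carrying the group? And what happens to C7-C5, at the other alkyne carbon?

For the energies, unless something else is named, barriers are counted from the separated molecules and given in electronic energy, in the gas phase, at ωB97M-V/def2-TZVP//B3LYP-D3(BJ)/def2-SVP. In the calculation, going from the dimethoxyboryl member to the trimethylsilyl member raises the barrier in electronic energy above the separated molecules at ωB97M-V/def2-TZVP//B3LYP-D3(BJ)/def2-SVP in the gas phase by 2.9 kcal/mol, from 8.1 kcal/mol to 11.0 kcal/mol. A second pair of barriers comes from the method used for the geometries, and there the barrier in electronic energy above the separated molecules at B3LYP-D3(BJ)/def2-SVP in the gas phase for the trimethylsilyl member, 4.2 kcal/mol, is higher than that for the dimethoxyboryl member, 0.7 kcal/mol.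

Now look at the two transition states, bond by bond, beginning at the carbon that carries the group. How long is O3-C2 in each? O3-C2 at the transition state of the dimethoxyboryl member, 2.40 Å, is longer than that bond at the transition state of the trimethylsilyl member, 2.34 Å. And C7-C5, on the other side of the forming ring? C7-C5 at the transition state of the trimethylsilyl member, 2.04 Å, is longer than that bond at the transition state of the dimethoxyboryl member, 2.00 Å.

Lengths are one measure, and bond orders are another. For those, the bond orders are of Wiberg's kind, in the IAO basis, at B3LYP-D3(BJ)/def2-SVP. Which of the two new bonds has come further in each member? At the transition state of the dimethoxyboryl member, O3-C2 is less advanced than C7-C5, and C7-C5 is further along than O3-C2 at the transition state of the trimethylsilyl member. Setting the members side by side, the two members are about the same in the share of its change in bond order that C7-C5 has made and the share of its change in bond order that O3-C2 has made, all at the transition state. As for the place on the path, the transition state is early in both members.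

Where does each reaction end? The closed ring gives the answer: the reaction energy in electronic energy between the separate, relaxed molecules of the two sides at ωB97M-V/def2-TZVP//B3LYP-D3(BJ)/def2-SVP in the gas phase for the trimethylsilyl member, -44.9 kcal/mol, is higher than that for the dimethoxyboryl member, -46.2 kcal/mol.

Does the O3-C2 distance at the transition state go along with the barrier here?

In this pair the lower barrier in electronic energy above the separated molecules at ωB97M-V/def2-TZVP//B3LYP-D3(BJ)/def2-SVP in the gas phase goes with the longer O3-C2 distance at the transition state.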